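`c1ccc(O/[CH:8]=[CH:5]/[CH2:2][SiH3:6])cc1`

A: Swap the 4-(trifluoromethyl)phenyl group on C8 for a phenoxy group: what becomes of the barrier to moving silicon from C2 to C8?

B: Show me the two reactions.

A: The phenoxy member is `c1ccc(O/[CH:8]=[CH:5]/[CH2:2][SiH3:6])cc1>>c1ccc(O[C@@H:8]([SiH3:6])[CH:5]=[CH2:2])cc1`, and the 4-(trifluoromethyl)phenyl member is `FC(F)(F)c1ccc(/[CH:8]=[CH:5]/[CH2:2][SiH3:6])cc1>>FC(F)(F)c1ccc([C@@H:8]([CH:5]=[CH2:2])[SiH3:6])cc1`. In each reactant, Si6 sits on C2, and C5-C8 is the drawn double bond. C5 stands between C2 and C8 and keeps its place in the chain.

B: Where exactly is the change?

A: On C8 itself, an atom that gains a bond to silicon. The phenoxy member joins C8 to its ring through oxygen, while the other member joins C8 directly to a ring carbon. Everything else is the same in both.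

B: List the bond changes.

A: Si6-C8 forms and Si6-C2 breaks. C2-C5 rises to a double bond, and C5-C8 drops to a single bond.

B: Then three questions are open. How high is each barrier? How far has each silicon bond come at the transition state? Where does the charge sit on the two carbons that trade silicon?

A: Begin with the energies. For these, unless something else is named, an energy here is an electronic energy at ωB97M-V/def2-TZVP on geometries from B3LYP-D3(BJ)/def2-SVP in the gas phase, and a barrier is counted from the reactant at its lowest located minimum. In the calculation, going from the 4-(trifluoromethyl)phenyl member to the phenoxy member raises the barrier in electronic energy above the reactant at its lowest located minimum at ωB97M-V/def2-TZVP//B3LYP-D3(BJ)/def2-SVP in the gas phase by 4.9 kcal/mol, from 46.8 kcal/mol to 51.7 kcal/mol.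

B: Now the transition states. Take Si6-C8, on the atom that carries the varied group. How far has it come, set beside Si6-C2?

A: For bond changes and charges, bond orders are Wiberg bond orders in the IAO basis and charges are IAO charges, at B3LYP-D3(BJ)/def2-SVP. In the optimised structures, at the transition state of the phenoxy member, Si6-C8 is less advanced than Si6-C2, and at the transition state of the 4-(trifluoromethyl)phenyl member, Si6-C2 is further along than Si6-C8. Along the path, the transition state is central in both members.

B: How evenly do the bonds change in each?

A: The phenoxy structure has a synchronicity of 0.54 at the transition state of the phenoxy member, and the other has a synchronicity of 0.49 at the transition state of the 4-(trifluoromethyl)phenyl member. Across the reacting bonds and silicon, the two members are about the same in the mean share of their change in bond order that the two forming and breaking bonds have made and the charge on Si6, all at the transition state.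

B: What about the carbon that receives silicon?

A: At that end, the charge on C8 at the transition state of the 4-(trifluoromethyl)phenyl member, -0.27 e, is more negative than that at the transition state of the phenoxy member, -0.09 e.

B: And the carbon that gives it up?

A: At that end, the charge on C2 at the transition state of the phenoxy member, -0.46 e, is more negative than that at the transition state of the 4-(trifluoromethyl)phenyl member, -0.40 e.

B: Where does each step end?

A: Between the separate molecules, the reaction energy in electronic energy between the separate, relaxed molecules of the two sides at ωB97M-V/def2-TZVP//B3LYP-D3(BJ)/def2-SVP in the gas phase for the 4-(trifluoromethyl)phenyl member, 4.5 kcal/mol, and that for the phenoxy member, 5.3 kcal/mol, are about the same.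

B: Is the gap between the barriers tied to the level of theory?

A: For comparison, the barrier in electronic energy above the reactant at its lowest located minimum at B3LYP-D3(BJ)/def2-SVP in the gas phase for the phenoxy member, 53.4 kcal/mol, is higher than that for the 4-(trifluoromethyl)phenyl member, 47.5 kcal/mol.

B: Does the charge on C2 go along with the barrier here?

A: In this pair the lower barrier in electronic energy above the reactant at its lowest located minimum at ωB97M-V/def2-TZVP//B3LYP-D3(BJ)/def2-SVP in the gas phase goes with the less negative charge on C2 at the transition state.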